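`C[Si](C)(C)[N:4]=[N+:5]=[N-:6].C/[CH:8]=[CH:9]/C=O>>C[Si](C)(C)[N:4]1[N:5]=[N:6][C@@H:8](C)[C@@H:9]1C=O`

`Fc1ccc([N:4]=[N+:5]=[N-:6])cc1.C/[CH:8]=[CH:9]/C=O>>C[C@@H:8]1[N:6]=[N:5][N:4](c2ccc(F)cc2)[C@H:9]1C=O`

Read from left to right, both reactions drawn here are of one class: each is a 1,3-dipolar cycloaddition of an azide to an alkene.

Both reactions share the alkene `C/[CH:8]=[CH:9]/C=O`: a carbon-carbon double bond between C8 and C9, drawn trans, with a methyl group on C8 and an aldehyde group on C9. Both also share the three-nitrogen chain of the azide, in which N4 carries the substituent, N5 is the central atom with the formal positive charge, and N6 is the terminal atom with the formal negative charge. In each reaction, two bonds form in the same step: N4-C9 and N6-C8. C9-C8 drops to a single bond, and N4-N5 drops to a single bond. As drawn, no bond breaks, and every atom of both molecules stays in the product.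

One group is changed. In the trimethylsilyl member, `C[Si](C)(C)[N:4]=[N+:5]=[N-:6]`, N4 carries the trimethylsilyl group through its silicon atom. In the 4-fluorophenyl member, `[N-:6]=[N+:5]=[N:4]c1ccc(F)cc1`, N4 carries a benzene ring through one ring carbon, with fluorine at the para position. Each group sits directly on N4, an atom that gains a bond in the reaction. The product of each member is a five-membered ring of N4, N5, N6, C8 and C9, with a double bond between N5 and N6, the methyl group on C8, the aldehyde group on C9 and the changed group on N4: `C[C@@H]1N=NN([Si](C)(C)C)[C@H]1C=O` and `C[C@@H]1N=NN(c2ccc(F)cc2)[C@H]1C=O`.

All barriers here come from one level, B3LYP-D3(BJ)/def2-SVP, in the gas phase; both kinds of energy are computed on one set of geometries, optimised at B3LYP-D3(BJ)/def2-SVP, with the harmonic frequencies from there; for either member a barrier is the height above the separated molecules; two barriers that lie 1.0 kcal/mol or less apart count as too close to call; 298.15 K and 1 atm, ideal gas, are the conditions of the free energies; two freely moving molecules have become one body at the saddle point, which trades translation and rotation for vibration, and the free energy counts this trade where the electronic energy does not.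

For the trimethylsilyl member the barrier in electronic energy is 14.1 kcal/mol, for the 4-fluorophenyl member it is 13.6 kcal/mol; the gap, 0.5 kcal/mol, is too close to call.

In free energy the calculation gives 29.3 kcal/mol for the trimethylsilyl member and 27.4 kcal/mol for the 4-fluorophenyl member; between the two lies a gap of 1.9 kcal/mol, the 4-fluorophenyl member being the lower.

Going from electronic energy to free energy, the barrier of the trimethylsilyl member moves by +15.2 kcal/mol, that of the 4-fluorophenyl member by +13.8 kcal/mol; the gap between the two, counted as the 4-fluorophenyl member's barrier less the trimethylsilyl member's, changes from -0.5 kcal/mol to -1.9 kcal/mol, by 1.4 kcal/mol.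

Taking the counted pairs of the class together, 490 pairs of 505 reactions, a gap moves by 0.5 kcal/mol in the median where a barrier moves by 13.8 kcal/mol (sizes alone), and by 1.0 kcal/mol or less in eight pairs of ten; the order that is called in electronic energy, in 278 pairs, stands in free energy in 222, is turned round in none and is too close to call in 56; this pair is among those counted.

Should a further pair of this class come up, the estimate of the gap in free energy is the gap in electronic energy, to within 1.0 kcal/mol in eight cases of ten; against a gap's 0.5 kcal/mol, a barrier's own median move is 13.8 kcal/mol: twice as much or more; none of these numbers says how accurate the harmonic treatment is.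

Here the gap moves by 1.4 kcal/mol, which is beyond the allowance of 1.0 kcal/mol; too close to call in electronic energy, the pair's order is called in free energy: the 4-fluorophenyl member has the lower barrier.

How often such an estimate holds was counted on some computed cases of the class; for further cases it may hold less often.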